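Two bonds have to be made in `[N-:8]=[N+:1]=[O:5].CC(=O)[C:4](C)=[CH2:2]>>CC(=O)[C@@:4]1(C)[N:8]=[N:1][O:5][CH2:2]1`: O5-C2 and N8-C4. No bond breaks outright as drawn, but C2-C4 drops to a single bond and O5-N1 drops to a single bond. Reading the partners the way I read any route: C4 carries a methyl group and an acetyl group, and C2 is the methylene end of the alkene. In the nitrous oxide, N1 stands in the middle, with N8 and O5 at the two ends. These ends add across C2-C4, so the product closes a ring of five atoms: C4, N8, N1, O5 and C2.

As drawn, from left to right, this step is a 1,3-dipolar cycloaddition of nitrous oxide to an alkene.

The saddle point and the minima on both sides were optimised at B3LYP-D3(BJ)/def2-SVP, and every other level here is a single point on those structures. At the saddle point the reacting atoms form a ring of five atoms, and the carbonyl group on C4 is s-cis, with its oxygen on the same side of its bond to C4 as the double bond C2-C4.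

When a paper quotes a barrier, I want to know what the level did to it. How far apart do the levels put this one saddle point? And how high is the barrier at each of them? Here the level is B3LYP-D3(BJ)/def2-SVP in the gas phase, energies are told in electronic energy and a barrier is measured from the separated molecules, save where something else is named.

Two of the single points use another basis set. With B3LYP-D3(BJ)/def2-SVP as the reference, B3LYP/6-31G(d)//B3LYP-D3(BJ)/def2-SVP gives a barrier, counted from the separated molecules, that is 3.7 kcal/mol higher, in electronic energy in the gas phase (this shift includes the effect of dropping the dispersion correction). Staying on that basis set, with B3LYP-D3(BJ)/def2-SVP as the reference, B3LYP-D3(BJ)/6-31G(d)//B3LYP-D3(BJ)/def2-SVP gives a barrier, counted from the separated molecules, that is 1.9 kcal/mol lower, in electronic energy in the gas phase. Now a level with another name and another basis set: with B3LYP-D3(BJ)/def2-SVP as the reference, M06-2X/def2-TZVP//B3LYP-D3(BJ)/def2-SVP gives a barrier, counted from the separated molecules, that is 8.1 kcal/mol higher, in electronic energy in the gas phase. The remaining level keeps the basis set of the geometry, and with B3LYP-D3(BJ)/def2-SVP as the reference, PBE0-D3(BJ)/def2-SVP//B3LYP-D3(BJ)/def2-SVP moves the barrier, counted from the separated molecules, by no more than 0.2 kcal/mol, in electronic energy in the gas phase: the two values count as about the same.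

Now the barriers themselves, the figure a chemist carries away from a paper: one set of structures, the saddle point and the minima on both sides as optimised at B3LYP-D3(BJ)/def2-SVP, gives a barrier in electronic energy above the separated molecules in the gas phase of 24.1 kcal/mol at B3LYP-D3(BJ)/def2-SVP, 27.8 kcal/mol at B3LYP/6-31G(d), 22.2 kcal/mol at B3LYP-D3(BJ)/6-31G(d), 32.2 kcal/mol at M06-2X/def2-TZVP and 24.3 kcal/mol at PBE0-D3(BJ)/def2-SVP.

How does the ring `CC(=O)[C@]1(C)CON=N1` stand against its two starting molecules? The geometry's own level gives the step a reaction energy that comes to -4.7 kcal/mol in electronic energy between the separate, relaxed molecules of the two sides at B3LYP-D3(BJ)/def2-SVP in the gas phase. The two single points on the other basis set give a reaction energy that comes to -4.1 kcal/mol in electronic energy between the separate, relaxed molecules of the two sides at B3LYP/6-31G(d)//B3LYP-D3(BJ)/def2-SVP in the gas phase and a reaction energy that comes to -8.8 kcal/mol in electronic energy between the separate, relaxed molecules of the two sides at B3LYP-D3(BJ)/6-31G(d)//B3LYP-D3(BJ)/def2-SVP in the gas phase. The last two levels give a reaction energy that comes to -7.1 kcal/mol in electronic energy between the separate, relaxed molecules of the two sides at M06-2X/def2-TZVP//B3LYP-D3(BJ)/def2-SVP in the gas phase and a reaction energy that comes to -9.8 kcal/mol in electronic energy between the separate, relaxed molecules of the two sides at PBE0-D3(BJ)/def2-SVP//B3LYP-D3(BJ)/def2-SVP in the gas phase.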